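Through which transition state does the step `O=[C:4]=[C:3](Cl)Cl.Fc1cccc(C[C:9]#[CH:1])c1>>O=[C:4]1[C:3](Cl)(Cl)[C:9](Cc2cccc(F)c2)=[CH:1]1` pass, how high is its barrier, and where does it end?

C3 bears two chlorine atoms and is double-bonded to C4, and C4 is double-bonded to oxygen. C1 is the alkyne end that bears hydrogen, and C9, its triple-bonded neighbour, bears a methylene group leading to a benzene ring with one fluorine. Partner A is `O=[C:4]=[C:3](Cl)Cl`, which bears C3 and C4, and partner B is `[CH:1]#[C:9]Cc1cccc(F)c1`, which bears C1 and C9. The step drawn here, read from left to right, is a [2+2] cycloaddition of a ketene with an alkyne to a cyclobutenone.

Two bonds form, C3-C9 and C4-C1. In the same step C3-C4 drops to a single bond, and C1-C9, triple as drawn, ends as the double bond of the product. The drawn product has a ring of four carbon atoms, and the two chlorine atoms stay on one ring carbon beside the carbonyl group.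

Do the two new bonds grow at one pace, or does one of them run ahead? By bond order is meant the Wiberg bond order in the IAO basis, by charge the IAO charge, at B3LYP-D3(BJ)/def2-SVP. The saddle point shows 2.82 Å for C3-C9 and 1.79 Å for C4-C1 at the transition state. The forming bonds there carry a bond order of 0.50 for C4-C1 and a bond order of 0.09 for C3-C9. C4-C1 has covered 48% of the way to its product bond order, while C3-C9 has covered 10% of the way to its product bond order. Along the path C3-C9 lags behind C4-C1. The saddle point has a single imaginary frequency of 304i cm-1, and C4-C1 makes up 96% of the stretching of the two forming bonds in the imaginary mode.

Where does this point lie between the two ends of the path? The transition state is early, and the two forming bonds have made 29% of their change in bond order on average at the transition state. What shape does the path take? The path runs in two stages through a single transition state, with no minimum between them.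

Which partner gives electrons? Partner B has given up 0.29 e of charge at the transition state, and partner A has taken up 0.29 e of charge at the transition state. Among the frontier orbitals, the gap from the HOMO of partner B to the LUMO of partner A at B3LYP-D3(BJ)/def2-SVP, 4.2 eV, is smaller than the gap from the HOMO of partner A to the LUMO of partner B at B3LYP-D3(BJ)/def2-SVP, 5.9 eV.

How high is the climb to this point? Here the level is ωB97M-V/def2-TZVP//B3LYP-D3(BJ)/def2-SVP in the gas phase, energies are told in electronic energy and a barrier is measured from the complex of the two partners, save where something else is named. The calculation gives a 20.7 kcal/mol barrier in electronic energy above the complex of the two partners at ωB97M-V/def2-TZVP//B3LYP-D3(BJ)/def2-SVP in the gas phase. And the end of the step? The step closes with a reaction energy that comes to -50.7 kcal/mol in electronic energy between the minima at the two ends of the path at ωB97M-V/def2-TZVP//B3LYP-D3(BJ)/def2-SVP in the gas phase.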